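The reactant is an ether whose oxygen joins two carbon groups: an isopropenyl group, and a stereocentre that carries a cyclopropyl ring and a vinyl group.

`C[C:5]([O:1][C@@H:2](C1CC1)[CH:4]=[CH2:3])=[CH2:8]>>C[C:5](=[O:1])[CH2:8][CH2:3]/[CH:4]=[CH:2]\C1CC1`

The product is a methyl ketone, linked through two methylene groups to an alkene that bears the cyclopropyl ring. As drawn, C8-C3 forms and O1-C2 breaks. At the transition state the reacting atoms form a ring of six atoms, a chair.

In the order reactant end of the path, transition state, product end, the bonds that change have these Wiberg orders (IAO basis, at B3LYP-D3(BJ)/def2-SVP): C8-C3 0.01, 0.28, 0.98; O1-C2 0.91, 0.40, 0.00; C5-O1 1.06, 1.36, 1.88; C2-C4 1.00, 1.31, 1.89; C8-C5 1.82, 1.51, 0.98; C4-C3 1.97, 1.60, 1.03.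

O1-C2 is the bond from the ether oxygen to the stereocentre next to the cyclopropyl ring, and C8-C3 joins the methylene end of the isopropenyl group to the methylene end of the vinyl group. In the calculation, of the bonds that form or break, O1-C2, which breaks, has come furthest at the transition state, 56% of its change in bond order, and C8-C3, which forms, least, 28%.

C8-C3 and O1-C2 make up 50% and 50% of the stretching of the two forming and breaking bonds in the transition state's imaginary mode (389i cm-1): about even shares.

Atom by atom, the IAO charge, at B3LYP-D3(BJ)/def2-SVP, in e at the reactant end of the path, the transition state, the product end: C8 -0.41, -0.34, -0.28; C5 0.22, 0.27, 0.39; O1 -0.35, -0.45, -0.40; C2 0.09, 0.03, -0.13; C4 -0.13, -0.17, -0.15; C3 -0.29, -0.22, -0.23.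

O1 is the ether oxygen of the reactant and the carbonyl oxygen of the product, bonded on one side to the carbon that holds the methyl group. By the computed charges, on the way to the transition state O1 has become more negative by 0.10 e: the largest such shift among the labelled atoms.

Of the whole shift in charge on the labelled atoms about half lies before the transition state.

The Wiberg orders of an atom's own changing bonds, summed at the reactant end of the path, then at the transition state, then at the product end: O1 (O1-C2 and C5-O1): 1.97, 1.76, 1.88, with its lowest value at the transition state.

For this passage from the allyl vinyl ether to the ketone through the chair, the calculation gives a 32.8 kcal/mol barrier in electronic energy above the reactant at its lowest located minimum at ωB97M-V/def2-TZVP//B3LYP-D3(BJ)/def2-SVP in the gas phase.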